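`Fc1c(F)c(F)c([C:2]2=[CH:4][C@@H:3]3O[C@H:6]2[CH:7]=[CH:9]3)c(F)c1F`

A pentafluorophenyl group sits on C2, next to the bridgehead carbon C6, in the reaction drawn as `Fc1c(F)c(F)c([C:2]2=[CH:4][C@@H:3]3O[C@H:6]2[CH:7]=[CH:9]3)c(F)c1F>>Fc1c(F)c(F)c(-[c:2]2[cH:4][cH:3]o[cH:6]2)c(F)c1F.[CH:9]#[CH:7]`. As drawn, from left to right, this step is a retro-Diels-Alder loss of an alkyne from a 7-oxanorbornadiene to a furan. The reactant is bicyclic, with C3 and C6 as its two bridgeheads, each bearing one hydrogen. Three bridges join them: the oxygen atom, the two carbons C4 and C2 with a double bond between them, and the two carbons C7 and C9, also joined by a double bond. C7 and C9 each carry one hydrogen and no other substituent. The aryl ring, with its five fluorine atoms, stands directly beside the breaking bond C6-C7 through C2, whereas C4, a carbon bearing one hydrogen, lies between C2 and the bridgehead C3 of the breaking bond C3-C9. Two molecules stand on the product side. One is a furan, a ring of five atoms made up of the oxygen, C3, C4, C2 and C6, with the pentafluorophenyl group on C2. The other is ethyne, made up of C7 and C9 with their hydrogens. Two bonds break: C3-C9 and C6-C7. No new bond joins two atoms that were unbonded in the reactant. Within the furan ring, C4-C2 drops to a single bond, while C3-C4 rises to a double bond and C2-C6 rises to a double bond. C7-C9, a double bond in the reactant, is a triple bond in ethyne. A reaction energy here is the product side's energy less the reactant side's, taken between the separate, relaxed molecules of the two sides; the class is one in which one molecule becomes two; geometries, harmonic frequencies and energies are all computed at B3LYP-D3(BJ)/def2-SVP in the gas phase. This step's reaction energy is 15.4 kcal/mol in electronic energy and 11.2 kcal/mol with zero-point energy: a correction of -4.2 kcal/mol. The correction is a change in zero-point energy, the energy that every vibration keeps even at absolute zero: two molecules made from one have fewer vibrations together than the one had. Leaving the class aside and counting all 8,144 computed steps in which one molecule becomes two, none larger than 24 non-hydrogen atoms, the correction has a median of -3.8 kcal/mol, and four in five lie between -5.0 kcal/mol and -2.4 kcal/mol; so a step of no known class is estimated by its electronic reaction energy less 3.8 kcal/mol, with 1.4 kcal/mol as the margin. Set apart as this class, 242 counted steps show a median correction of -3.8 kcal/mol, with -4.4 kcal/mol to -3.0 kcal/mol for four in five; the step told here stands inside that range. For a further step of the class: take 3.8 kcal/mol off its electronic reaction energy to obtain the one with zero-point energy; margin 0.8 kcal/mol (how far that range reaches from its median); such a margin covers the correction alone and says nothing of how accurate either reaction energy is. On this step, by the count of molecules alone, 15.4 kcal/mol less 3.8 kcal/mol gives 11.6 kcal/mol, 0.4 kcal/mol from the computed 11.2 kcal/mol: inside the count's margin of 1.4 kcal/mol. By the class's median, 15.4 kcal/mol less 3.8 kcal/mol, the estimate for this step is 11.6 kcal/mol: a gap of 0.4 kcal/mol to the computed 11.2 kcal/mol, inside the class's margin of 0.8 kcal/mol; here the two rules come equally near.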